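Notes on one rearrangement, reading the groups around the reacting atoms off the drawing of `C[C:2](O)([C:4](N)=O)/[C:1](N)=[N:9]/N>>C/[C:2](O)=[C:1](/N)[N:9](N)[C:4](N)=O`: C2 carries a methyl group and a hydroxyl group, C4 is an amide carbon with its oxygen and its amino group, C1 carries an amino group, and N9 carries an amino group of its own. A class here gathers steps in which the same bonds change; in this step a carbon-nitrogen bond forms, a carbon-carbon bond breaks, a carbon-carbon single bond becomes a double bond and a carbon-nitrogen double bond becomes a single bond; its fellow members are steps that start from one molecule, from a public data set, recomputed here. For the class it counts which bonds change and which of them share an atom, nothing else in the molecule; no member has more than 10 non-hydrogen atoms.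

The reactant is one open-chain molecule with no ring as drawn. C2 is the branch point: it has four single bonds and no hydrogen, and C4 and C1 are both attached to it. C1 is doubly bonded to N9 and singly bonded to its amino nitrogen. C4 and N9 have no bond between them in the reactant; they are the two ends of the path C4, C2, C1, N9.

In this step the amide carbon C4 changes partner: C4-C2 breaks and N9-C4 forms. Between the atoms of the old path, C1-C2 rises to a double bond and N9-C1 drops to a single bond. At the saddle point the reacting atoms C1, C2, C4 and N9 form a ring of four atoms.

The product is open-chain as well. Its new double bond joins C1 and C2, with the hydroxyl and methyl groups on C2. N9 now has three single bonds, to C1, C4 and its amino nitrogen, and C4 now bears two nitrogens beside its oxygen.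

B3LYP-D3(BJ)/def2-SVP, gas phase, for energies, geometries and harmonic frequencies alike; in this class one molecule passes through the saddle point, and both barriers count from the minimum at the reactant end of the path. A barrier with zero-point energy is the electronic barrier plus the change in the energy that vibrations retain at absolute zero. This step's barrier is 50.7 kcal/mol in electronic energy and 48.2 kcal/mol with zero-point energy: a correction of -2.5 kcal/mol. 281 of this class's steps give a median correction of -2.1 kcal/mol; their middle four fifths span -3.2 kcal/mol to -1.4 kcal/mol; the step told here lies inside that range. To estimate a further step of this class, take 2.1 kcal/mol off its electronic barrier and expect to be within 1.1 kcal/mol, as for at least four in five counted steps. Here: 50.7 kcal/mol less 2.1 kcal/mol leaves 48.6 kcal/mol, against 48.2 kcal/mol computed: 0.4 kcal/mol apart, inside the margin.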